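`C[C:6](/[CH:4]=[C:3](/Oc1ccccc1)[CH:2]=[CH2:8])=[C:1]=O`

A: C1-C8 forms, and it is the one new bond in this step. C1-C6, C4-C3 and C2-C8 each drop to a single bond, while C6-C4 and C3-C2 each rise to a double bond. The new ring in the product has six atoms.

B: Which two substrates are we setting side by side?

A: `[CH2:8]=[CH:2]/[C:3](=[CH:4]\[C:6](C)=[C:1]=O)Oc1ccccc1` and `[CH2:8]=[CH:2]/[C:3](=[CH:4]\[C:6](C)=[C:1]=O)c1ccc(Br)cc1`. They differ at C3 and nowhere else: one carries the phenoxy group, joined through oxygen, and the other the 4-bromophenyl group, joined through carbon.

B: Where does C3 stand relative to the reacting atoms?

A: C3 is neither end of C1-C8. C8 lies two bonds from it through C2, and C1 lies three bonds from it through C4 and C6. C3 does belong to both C4-C3 and C3-C2, and the drawn order of each of these changes.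

B: Does the swap at C3 alter the barrier, and in which direction?

A: Unless something else is named, an energy here is an electronic energy at ωB97M-V/def2-TZVP on geometries from B3LYP-D3(BJ)/def2-SVP in the gas phase, and a barrier is counted from the minimum at the reactant end of the path. From the 4-bromophenyl member to the phenoxy member the barrier in electronic energy above the minimum at the reactant end of the path at ωB97M-V/def2-TZVP//B3LYP-D3(BJ)/def2-SVP in the gas phase goes up by 1.4 kcal/mol, from 10.0 kcal/mol to 11.4 kcal/mol.

B: Now the saddle point of each. How long is C1-C8, the bond that forms?

A: In the calculation, C1-C8 at the transition state of the 4-bromophenyl member, 2.23 Å, and that bond at the transition state of the phenoxy member, 2.24 Å, are about the same.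

B: And how far along is the step at that point?

A: By bond order is meant the Wiberg bond order in the IAO basis, at B3LYP-D3(BJ)/def2-SVP. The transition state is early in both members.

B: Where does each ring closure end?

A: Closing the ring gives a reaction energy of -34.5 kcal/mol in electronic energy between the minima at the two ends of the path at ωB97M-V/def2-TZVP//B3LYP-D3(BJ)/def2-SVP in the gas phase for the phenoxy member. The calculation has beside it a reaction energy of -33.5 kcal/mol in electronic energy between the minima at the two ends of the path at ωB97M-V/def2-TZVP//B3LYP-D3(BJ)/def2-SVP in the gas phase for the 4-bromophenyl member.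

B: What do the barriers look like with the method used for the geometries?

A: The saddle point there stands at a barrier of 7.7 kcal/mol in electronic energy above the minimum at the reactant end of the path at B3LYP-D3(BJ)/def2-SVP in the gas phase for the phenoxy member. Beside it the calculation has a barrier of 6.4 kcal/mol in electronic energy above the minimum at the reactant end of the path at B3LYP-D3(BJ)/def2-SVP in the gas phase for the 4-bromophenyl member.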